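Let us put the step on the board: `[OH:5][CH3:3].C/[C:6](N)=[C:7](/C)N>>[O:5]=[CH2:3].C[CH:6](N)[CH:7](C)N`.

We begin with what has to be made and what has to go. H3-C6 and H5-C7 are the two new bonds, and C3-H3 and O5-H5 are the two that break. So H3 leaves the carbon of methanol for C6, and H5 leaves the oxygen for C7. Meanwhile C3-O5 rises to a double bond, which gives formaldehyde, and C6-C7 drops to a single bond, which gives the saturated diamine. Each of C6 and C7 carries one methyl group and one amino group, and these stay attached throughout.

We are dealing with one saddle point that carries both hydrogens across. There the reacting atoms form a ring of six atoms, running C3, O5, H5, C7, C6, H3 and back to C3. The saddle point and the minima on both sides are optimised at B3LYP-D3(BJ)/def2-SVP, and every other level here is a single point on those geometries.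

Now the open questions. How high does this saddle point stand above the two separate molecules? How much does that number differ from level to level? And what happens to the reaction energy?

One convention for the whole board: unless something else is named, an energy here is an electronic energy at B3LYP-D3(BJ)/def2-SVP in the gas phase, and a barrier is counted from the separated molecules.

We take the shifts before the barriers, and we start with the dispersion term: at B3LYP-D3(BJ)/def2-SVP, in electronic energy, the D3(BJ) dispersion term lowers the barrier, counted from the separated molecules, by 5.8 kcal/mol. Take that term away and we have B3LYP/def2-SVP. We then change both functional and basis set, and in electronic energy in the gas phase, the change from B3LYP-D3(BJ)/def2-SVP to ωB97M-V/def2-TZVP//B3LYP-D3(BJ)/def2-SVP raises the barrier, counted from the separated molecules, by 10.2 kcal/mol.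

Now the barriers themselves. We begin with a barrier of 29.8 kcal/mol in electronic energy above the separated molecules at B3LYP-D3(BJ)/def2-SVP in the gas phase. Next on the board goes a barrier of 35.6 kcal/mol in electronic energy above the separated molecules at B3LYP/def2-SVP//B3LYP-D3(BJ)/def2-SVP in the gas phase. Then comes a barrier of 40.0 kcal/mol in electronic energy above the separated molecules at ωB97M-V/def2-TZVP//B3LYP-D3(BJ)/def2-SVP in the gas phase.

What about the two ends of the step, formaldehyde and the saturated diamine set against methanol and the starting alkene? The calculation has a -2.5 kcal/mol reaction energy in electronic energy between the separate, relaxed molecules of the two sides at B3LYP-D3(BJ)/def2-SVP in the gas phase. Beside it we write a -1.3 kcal/mol reaction energy in electronic energy between the separate, relaxed molecules of the two sides at B3LYP/def2-SVP//B3LYP-D3(BJ)/def2-SVP in the gas phase. The board closes with a -3.1 kcal/mol reaction energy in electronic energy between the separate, relaxed molecules of the two sides at ωB97M-V/def2-TZVP//B3LYP-D3(BJ)/def2-SVP in the gas phase.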